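The forecaster had the drawing of the step, the bonds marked as changing, the level and the medium, and it had no number from the calculation. Here is the step it looked at: `C[C:6](=[O:9])[N:3](C)[Si:2](C)(C)c1ccncc1>>C/[C:6]([O:9][Si:2](C)(C)c1ccncc1)=[N:3]\C`. On the left, Si2 is bonded to N3 and carries two methyl groups and a pyridine ring joined through carbon. N3 also carries a methyl group and is joined to C6, and C6 carries a methyl group and the doubly bonded O9. On the right, silicon is bonded to O9. Si2-O9 forms and Si2-N3 breaks, while N3-C6 rises to a double bond and C6-O9 drops to a single bond. The step drawn here, read from left to right, is a 1,3-shift of a silyl group from nitrogen to oxygen.

The forecaster pictured O9 reaching silicon from the same side as N3. Silicon would then pass through a five-coordinate arrangement inside a ring of Si2, N3, C6 and O9, and the forecaster mistakenly put the breaking bond and the forming bond at the two apical positions, though so small a ring can span only adjacent positions. The forecaster thought such a silicon centre should take on an extra ligand readily. It reasoned that the pyridyl ring should make silicon somewhat more electrophilic, and that this should steady the five-coordinate arrangement. The forecaster argued that the heavy-atom framework would have little reorganising to do because the nitrogen lone pair would already be shared with the carbonyl. Silicon would mainly slide from one heteroatom to the other, while the pi system would shift. The forecaster expected the two ends of the step to lie close in energy. It reasoned that such a balance and a symmetric-looking ring should give a central transition state. It guessed that both silicon bonds would be long at that point. The barrier was guessed from these same points.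

The calculation locates a transition state with a single imaginary frequency of 155i cm-1. Si2-O9 makes up 51% of the stretching of the two forming and breaking bonds in the imaginary mode, and Si2-N3 makes up 49% of the stretching of the two forming and breaking bonds in the imaginary mode.

Start with the bond that has to go. The path opens with Si2-N3 measuring 1.81 Å at the reactant end of the path. The structure at the top of the climb has Si2-N3 measuring 2.05 Å at the transition state, and the forecast of 2.05 Å for Si2-N3 is exactly the calculated value and counts as a hit. Now for the bond to oxygen. The path ends with Si2-O9 measuring 1.72 Å at the product end of the path. The same structure at the top has Si2-O9 measuring 1.95 Å at the transition state, and the forecast of 2.00 Å for Si2-O9 is 0.05 Å longer than the calculated value and counts as a hit.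

How far have the bonds come at that point? To follow them through the shift, bond orders are Wiberg bond orders in the IAO basis and charges are IAO charges. The silicon bonds stand at an Si2-O9 bond order of 0.44 at the transition state and an Si2-N3 bond order of 0.44. Inside the amide unit the optimised structure carries an N3-C6 bond order of 1.55 and a C6-O9 bond order of 1.28. Si2-O9 has made 59% of its change in bond order, and Si2-N3 has made 44% of its change in bond order. The two forming and breaking bonds have made 51% of their change in bond order on average, and the blind forecast that the transition state would be central holds: this is a central transition state.

The atoms that trade silicon carry charges too. The path opens with N3 with a charge of -0.43 e at the reactant end of the path and comes to N3 with a charge of -0.35 e at the transition state. For the other atom the pair is O9 with a charge of -0.50 e at the reactant end of the path and O9 with a charge of -0.54 e at the transition state. The migrating atom appears as Si2 with a charge of 1.17 e at the reactant end of the path and as Si2 with a charge of 1.19 e at the transition state.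

That leaves the height of the climb. Energies are given in electronic energy at B3LYP-D3(BJ)/def2-SVP in the gas phase, unless something else is named, and a barrier is counted from the minimum at the reactant end of the path. One check on the same structures gives a barrier in electronic energy above the minimum at the reactant end of the path at B3LYP-D3(BJ)/def2-TZVP//B3LYP-D3(BJ)/def2-SVP in the gas phase that comes to 15.0 kcal/mol. A second check gives a barrier in electronic energy above the minimum at the reactant end of the path at PBE0-D3(BJ)/def2-SVP//B3LYP-D3(BJ)/def2-SVP in the gas phase that comes to 14.1 kcal/mol. A third comes out as a barrier in electronic energy above the minimum at the reactant end of the path at ωB97M-V/def2-TZVP//B3LYP-D3(BJ)/def2-SVP in the gas phase that comes to 13.3 kcal/mol. Continuum models of a solvent make the next check. Going from the gas phase to the SMD (solvation model based on density) continuum model of acetonitrile at B3LYP-D3(BJ)/def2-SVP, in electronic energy, moves the barrier, counted from the reactant at its lowest located minimum, by 0.4 kcal/mol, which counts as about the same. Going from the gas phase to the SMD (solvation model based on density) continuum model of toluene at B3LYP-D3(BJ)/def2-SVP, in electronic energy, moves the barrier, counted from the reactant at its lowest located minimum, by 0.1 kcal/mol, which counts as about the same. The climb for this shift is a barrier in electronic energy above the minimum at the reactant end of the path at B3LYP-D3(BJ)/def2-SVP in the gas phase that comes to 15.7 kcal/mol. The blind forecast of 22.0 kcal/mol for the barrier in electronic energy above the minimum at the reactant end of the path at B3LYP-D3(BJ)/def2-SVP in the gas phase lies 6.3 kcal/mol over the calculated value.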